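Begin at the reactant end of the path, with every bond still as drawn. The molecule is `C[O:3][C@@H:7](O)[C@@H:9](N)[O:4]C`. Two neighbouring carbons, C7 and C9, each carry a methoxy oxygen: O3 sits on C7, which also bears the hydroxyl group, and O4 sits on C9, which also bears the amino group. The product is `C[O:3][C@@H:9](N)[C@@H:7](O)[O:4]C`, and there the two methoxy groups have changed places. Reading one drawing against the other, four bonds are involved. C7-O3 breaks and C9-O4 breaks. C7-O4 forms and C9-O3 forms. The reacting atoms C7, O3, C9 and O4 make up a ring of four atoms at the transition state.

What has to be known before this swap can be pictured? Do the four bonds change as one, or does one of them go before the others? Where along the path does the transition state lie? And how high is the barrier?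

None of this can be weighed until the terms are fixed. For the energies, the level is B3LYP-D3(BJ)/def2-SVP in the gas phase and the energies are given in electronic energy, unless something else is named; a barrier is counted from the minimum at the reactant end of the path. For the bonds, by bond order is meant the Wiberg bond order in the IAO basis, by charge the IAO charge.

The sequence is the thing to settle now. Of the two oxygens that must leave their carbons, which one goes? In the calculation, along the path C7-O3 lags behind C9-O4. The same question can be put for the carbon that O4 leaves, C9, and the oxygen that is to arrive there: along the path C9-O4 changes before C9-O3.

A sceptic wants to see the atoms themselves. Look in the middle of the climb at all four distances, and ask what still holds O4 to C9 and what holds O3 to C7: at 48% of the stretch of the path in which the bonds change the electronic energy at B3LYP-D3(BJ)/def2-SVP in the gas phase is 63.1 kcal/mol above the minimum at the reactant end of the path, with C7-O4 at 2.17 Å (bond order 0.11), C9-O3 at 2.04 Å (0.19), C7-O3 at 1.62 Å (0.70), C9-O4 at 2.32 Å (0.21).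

The next thing to ask is where the top is. According to the computed path, the transition state comes at 61% of the stretch of the path in which the bonds change.

Then look beyond the top, at the two new contacts, and ask what each oxygen now has with its new carbon and what remains with its old one: at 77% of the stretch of the path in which the bonds change the electronic energy at B3LYP-D3(BJ)/def2-SVP in the gas phase is 57.8 kcal/mol above the minimum at the reactant end of the path, with C7-O4 at 1.76 Å (bond order 0.64), C9-O3 at 1.84 Å (0.54), C7-O3 at 2.01 Å (0.17), C9-O4 at 2.42 Å (0.03).

That leaves the height. For the swap of the two methoxy groups the path has a barrier of 70.9 kcal/mol in electronic energy above the minimum at the reactant end of the path at B3LYP-D3(BJ)/def2-SVP in the gas phase. Does a single method deserve trust on such a number? On the same geometries a second energy evaluation yields a barrier of 75.7 kcal/mol in electronic energy above the minimum at the reactant end of the path at ωB97M-V/def2-TZVP//B3LYP-D3(BJ)/def2-SVP in the gas phase.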